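Let us put the step on the board and take it slowly: `C[B:2](C)[CH2:6]/[CH:8]=[CH:5]\c1ccncc1>>C[B:2](C)[C@@H:5](c1ccncc1)[CH:8]=[CH2:6]`. The forecaster thought of the empty p orbital on boron before anything else. As drawn, from left to right, this step is a 1,3-borotropic shift of an allylboron compound.

Before we follow that thought, we read the drawing atom by atom. On the left, B2 has three carbon neighbours: two methyl groups and C6, the methylene end of a three-carbon chain. C8 stands in the middle of that chain. C5 stands at its other end and carries a six-membered ring with one nitrogen, joined through the ring carbon opposite that nitrogen. On the right, B2 is bonded to C5, and C6 and C8 form a terminal vinyl group. So B2-C5 forms and B2-C6 breaks. C6-C8 rises to a double bond, and C8-C5 drops to a single bond.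

Now back to the forecaster. The forecaster reasoned that the empty orbital would accept electrons from the C8-C5 double bond, while B2-C6 would break. It reasoned that boron would bridge C5 and C6 in the transition state. Such a low-lying acceptor should make the shift easy. The forecaster argued that the pyridine ring should ease the barrier further by taking up some negative character at C5. From those thoughts the forecaster judged how high the barrier should be.

The forecaster reasoned next about the two ends of the step. The product should be somewhat less stable than the reactant, since the new vinyl group would have lost its conjugation with the ring. The forecaster concluded that a mildly uphill step should have a late transition state, shifted toward the product. Both boron-carbon distances should be long there, with the forming B2-C5 slightly shorter than the breaking B2-C6.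

That leaves three kinds of expectation on the left of the board: a barrier, two distances at boron and a position for the transition state. We turn to the right of the board and to the calculation.

The saddle point between the two structures has a single imaginary frequency of 236i cm-1. The path runs in one stage.

We begin with the bond that breaks, whose starting point is B2-C6 measuring 1.59 Å at the reactant end of the path. The saddle point then offers B2-C6 measuring 1.86 Å at the transition state. The forecast of 2.15 Å for B2-C6 came out 0.29 Å too long.

The new bond comes next, and the optimised structure has B2-C5 measuring 1.86 Å. The forecast of 2.05 Å for B2-C5 came out 0.19 Å too long. Its destination is B2-C5 measuring 1.60 Å at the product end of the path. B2-C5 at the transition state, 1.86 Å, and B2-C6, 1.86 Å, are about the same.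

Distances are one yardstick, and we want a second. Charges are IAO charges and bond orders are Wiberg bond orders in the IAO basis, at B3LYP-D3(BJ)/def2-SVP. The two bonds to boron carry a B2-C5 bond order of 0.55 at the transition state and a B2-C6 bond order of 0.55. Along the carbon chain we find a C6-C8 bond order of 1.31 and a C8-C5 bond order of 1.22.

What of the motion across the saddle point? Of the stretching of the two forming and breaking bonds in the imaginary mode, B2-C5 makes up 51%, and of the stretching of the two forming and breaking bonds in the imaginary mode, B2-C6 makes up 49%.

Let us write the charges beside that. On boron we have B2 with a charge of 0.35 e at the reactant end of the path and B2 with a charge of 0.20 e at the transition state. At the methylene end we have C6 with a charge of -0.38 e at the reactant end of the path and C6 with a charge of -0.30 e at the transition state.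

How far along does the whole change stand? B2-C5 has made 58% of its change in bond order, and B2-C6 has made 45% of its change in bond order. On average the two forming and breaking bonds stand at 51% of their change in bond order. The blind forecast that the transition state would be late does not hold: the transition state is central.

Energies are the last thing on our board. What follows is electronic energy at ωB97M-V/def2-TZVP on geometries from B3LYP-D3(BJ)/def2-SVP in the gas phase wherever nothing else is named, with each barrier counted from the reactant at its lowest located minimum. For the step from end to end, the calculation gives a 2.8 kcal/mol reaction energy in electronic energy between the separate, relaxed molecules of the two sides at ωB97M-V/def2-TZVP//B3LYP-D3(BJ)/def2-SVP in the gas phase. The climb to the saddle point comes to a barrier of 13.7 kcal/mol in electronic energy above the reactant at its lowest located minimum at ωB97M-V/def2-TZVP//B3LYP-D3(BJ)/def2-SVP in the gas phase. The blind forecast of 21.0 kcal/mol for the barrier in electronic energy above the reactant at its lowest located minimum at ωB97M-V/def2-TZVP//B3LYP-D3(BJ)/def2-SVP in the gas phase came out 7.3 kcal/mol too high.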